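`C[O:4][C:8][O:3]C.O=C1OC[CH:2]=[CH:6]1`

Two methoxy groups sit on C8 in `C[O:4][C:8][O:3]C.O=C1OC[CH:2]=[CH:6]1>>C[O:4][C@@:8]1([O:3]C)[C@H:6]2C(=O)OC[C@@H:2]12`: O4 and O3 are both bonded to that carbon, each oxygen carries a methyl group, and C8 has no hydrogen and no carbon on it. The two methoxy groups are alike, so the left-hand partner is symmetrical about C8 as drawn. The other partner is a five-membered lactone with one carbon-carbon double bond in the ring. Going round that ring from the carbonyl carbon, you meet the ring oxygen, a methylene carbon, C2 and then C6, which closes back to the carbonyl carbon. C6 therefore sits directly on the ester carbonyl, while C2 sits on the methylene carbon that carries the ring oxygen. Each of these two alkene carbons has one hydrogen, and the two ends of the double bond have different neighbours.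

As drawn, from left to right, this step is an addition of a singlet carbene to an alkene (cyclopropanation).

The right-hand side of the drawing is `C[O:4][C@@:8]1([O:3]C)[C@H:6]2C(=O)OC[C@@H:2]12`. Two bonds form, C8-C6 and C8-C2, and both start from the one carbon that bears the methoxy groups. C8-C6 ends on the carbon beside the carbonyl group, and C8-C2 ends on the carbon beside the methylene group. In the drawing no bond breaks. C6-C2 drops to a single bond. The product has a three-membered carbon ring that shares one bond with the five-membered lactone. C8 now has four neighbours: O3, O4, C6 and C2. C6 is bonded to C8, C2, the carbonyl carbon and its hydrogen, and C2 is bonded to C8, C6, the methylene carbon and its hydrogen. The carbonyl group, the ring oxygen and the methylene carbon look the same on both sides of the arrow, and both methoxy groups are still in place on C8.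

The calculation followed the path from the saddle point down to both ends. How far have the two new bonds come at that saddle point, and where does this step stand among others of its class?

A bond's progress is the share made of its change in Wiberg bond order from end to end of the path; the energies, electronic, in the gas phase, at B3LYP-D3(BJ)/def2-SVP, count from the complex of the two partners. The step has a barrier of 12.8 kcal/mol and a reaction energy of -29.4 kcal/mol. The saddle point in numbers: C8-C6 2.59 Å (bond order 0.25) and C8-C2 1.97 Å (bond order 0.47). There the two forming bonds have come 39% of their way on the mean; in its class, 40 steps computed alike, the median is 34% and eight of ten lie between 24% and 38%: this step lies at the upper edge of that span, within a point of its end. Of these steps the half with a reaction energy of -47.4 kcal/mol or under has its saddle points at a median of 36%, the other half at 32%: 4 points apart, the more downhill half the further along, but step by step the tie runs the other way (a correlation of +0.31 between reaction energy and progress): in this class the two halves do not part clearly; this step is of the less downhill half. Three classes, computed alike and ordered by their median reaction energies, each with that median and, behind it, the median of how far the bonds have come at its saddle points: this step's class, 40 steps: -47.4 kcal/mol, 34%; a propargyl Claisen-type [3,3]-sigmatropic rearrangement to an allene, 206 steps: -23.6 kcal/mol, 39%; a [2+2] cycloreversion of a beta-lactone to a ketene and a carbonyl compound, 167 steps: +25.3 kcal/mol, 62%. Within 10 points of the median of this step's class: there lie eight of ten or more of its steps, and so much a next step of the class has to allow for.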